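Which bonds change in this step, and how high is its barrier?

Let us begin with the groups drawn at the reacting atoms in the reaction `C[S@:9](=O)[O:2][CH2:5][C:4](c1ccc([N+](=O)[O-])cc1)=[CH2:6]>>C[S@@:9](=O)([CH2:6][C:4](c1ccc([N+](=O)[O-])cc1)=[CH2:5])=[O:2]`. The step drawn here, read from left to right, is a [2,3] rearrangement of an allyl sulfinate to an allyl sulfone.

On the left, S9 has three neighbours: a methyl group, a terminal oxygen joined by a double bond, and O2. O2 links S9 to the methylene carbon C5, and C5 is bonded to C4. C4 bears a phenyl ring, and that ring carries a nitro group para to its bond to C4. C4 also has a double bond to the terminal methylene carbon C6. C5 and C6 each carry two hydrogens and no substituent.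

Now look at the right-hand side. S9 has four neighbours there: the methyl group, the terminal oxygen, O2 and C6. C5-O2 breaks, and O2 stays on S9 alone. C6-S9 forms as the new bond. C4-C5 rises to a double bond, C6-C4 drops to a single bond, and O2-S9 rises to a double bond. C5 is now the terminal methylene carbon, and C6 is the methylene carbon between S9 and C4. At the saddle point, S9, O2, C5, C4 and C6 form a ring of five atoms.

A barrier is counted from the reactant at its lowest located minimum; the level is B3LYP-D3(BJ)/def2-SVP throughout, and the kind of energy is electronic; a solvent model enters by single points alone, on the geometries optimised in the gas phase. For this step the calculation gives a barrier of 31.4 kcal/mol in a conductor-like polarizable continuum model of acetonitrile and of 31.9 kcal/mol in the SMD (solvation model based on density) continuum model of acetonitrile, a shift of +0.5 kcal/mol with the change of model. In the class as counted, 96 steps, the barrier shifts by a median of +0.5 kcal/mol, in eight of ten steps by +0.3 kcal/mol to +0.9 kcal/mol; this step belongs to those counted and lies within that span. For a further step that belongs to this class, to get the barrier in the SMD model of acetonitrile, add 0.5 kcal/mol to the one in the conductor-like model of acetonitrile, plus or minus 0.4 kcal/mol, the span's greatest distance from the median; the margin is on the shift alone, not on how true either model is; at 0.4 kcal/mol the margin is over half of the median's 0.5 kcal/mol: the rule says which way the barrier shifts rather than how far. For the step at hand, 31.4 kcal/mol plus 0.5 kcal/mol gives 31.9 kcal/mol, the very value computed in the SMD model of acetonitrile, to the tenth; without the 0.5 kcal/mol of the rule the gap is 0.5 kcal/mol.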